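What sits at the reacting atoms of `C/[N:3]=[CH:2]/[C:1](Br)=[CH:4]\[O:7][SiH:6](C)C>>C[N:3](/[CH:2]=[C:1](/Br)[CH:4]=[O:7])[SiH:6](C)C`? Si6 bears a hydrogen and two methyl groups and is bonded to O7, which is attached to C4. N3 carries a methyl group and stands in a double bond to C2. C2 and C4 each bear one hydrogen, and C1, between them, bears a bromine atom.

As drawn, from left to right, this step is a 1,5-shift of a silyl group from oxygen to nitrogen.

What is the reactant? It is an open chain: an imine, N3 and C2, joined through the single bond C2-C1 to a silyl enol ether, C1, C4 and O7.

Which bonds change? N3-Si6 forms and O7-Si6 breaks. C4-O7 rises to a double bond and C1-C4 drops to a single bond. C2-C1 rises to a double bond and N3-C2 drops to a single bond.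

What is new in the product? It is an enamine that carries an aldehyde: C4 now holds the carbonyl oxygen O7, and N3, now an amine nitrogen, bears the dimethylsilyl group beside its methyl group and C2.

Counted from the reactant at its lowest located minimum: electronic energies, gas phase, geometries from B3LYP-D3(BJ)/def2-SVP throughout.

At B3LYP-D3(BJ)/def2-SVP this step's barrier is 4.5 kcal/mol, at B3LYP-D3(BJ)/def2-TZVP 5.6 kcal/mol: a move by +1.1 kcal/mol.

Over 38 steps of the class, computed alike, that change has a median of +1.2 kcal/mol; its middle eight tenths run from +0.8 kcal/mol to +2.8 kcal/mol: this step lies inside that span.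

In size the class's median move, +1.2 kcal/mol, stays under the allowance, so the allowance matters more; the B3LYP-D3(BJ)/def2-TZVP barrier of a next step computed alike is estimated from its B3LYP-D3(BJ)/def2-SVP barrier by adding the class's median, and 1.6 kcal/mol is the allowance: of the steps counted, eight of ten or more bear that out.

With nothing added this step's barriers at B3LYP-D3(BJ)/def2-SVP and at B3LYP-D3(BJ)/def2-TZVP lie 1.1 kcal/mol apart; after the median is added the sum, 5.7 kcal/mol, stands 0.1 kcal/mol away, within the allowance.

The 38 steps counted include this step.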